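`C[C:1](OO[CH:9]([OH:4])[CH2:6]C)=[O:2]`

The bonds to make are C1-C6 and O2-H4, the bonds to break are C6-C9 and O4-H4, and the reaction as drawn is `C[C:1](OO[CH:9]([OH:4])[CH2:6]C)=[O:2]>>C[C:1](OO[CH:9]=[O:4])([OH:2])[CH2:6]C`. What changes in this step is this: a carbon-carbon bond forms, a hydrogen-oxygen bond forms, a carbon-carbon bond breaks, a hydrogen-oxygen bond breaks, a carbon-oxygen single bond becomes a double bond and a carbon-oxygen double bond becomes a single bond; the class of this step holds steps that start from one molecule, taken from two public data sets and computed anew, that share one pattern of such changes with it. In the steps of one class the same bonds change and the same ones share an atom; the members have at most 10 non-hydrogen atoms. The starting molecule has a peroxide link in its middle. On one side of that link stands C1, the carbonyl carbon of an acetyl group, double-bonded to O2 and carrying a methyl group. On the other side stands C9, which bears one hydrogen, the hydroxyl oxygen O4 with its hydrogen H4, and C6, the methylene carbon of an ethyl group. The ethyl group passes from C9 to C1 through its carbon C6, and H4 passes from O4 to O2. C9-O4 rises to a double bond and C1-O2 drops to a single bond. At the saddle point the reacting atoms C1, O2, H4, O4, C9 and C6 form a ring of six atoms. In the product, C1 has four single bonds: to its methyl group, to the ethyl group, to the hydroxyl oxygen O2 and to the peroxide oxygen. C9 is now a formyl carbon, with its hydrogen, the peroxide oxygen and the double bond to O4. Both barriers are electronic energies in the gas phase, counted from the minimum at the reactant end of the path, on geometries from B3LYP-D3(BJ)/def2-SVP. The barrier of this step: 79.8 kcal/mol at M06-2X/def2-TZVP; 80.1 kcal/mol at ωB97M-V/def2-TZVP; the move, +0.3 kcal/mol. In its class, 178 steps computed alike, the same change comes to +0.4 kcal/mol in the median and to between -0.5 kcal/mol and +2.2 kcal/mol in eight of ten: this step lies inside that span. In the median the class hardly moves, by +0.4 kcal/mol: what matters is the allowance; what carries over to a next step computed alike is the barrier at M06-2X/def2-TZVP plus the class's median, with an allowance of 1.8 kcal/mol, as an estimate of the barrier at ωB97M-V/def2-TZVP: of the steps counted, eight of ten or more bear that out. Left as it stands, this step's 79.8 kcal/mol at M06-2X/def2-TZVP lies 0.3 kcal/mol from its barrier at ωB97M-V/def2-TZVP; with the median added the sum reads 80.2 kcal/mol and misses by 0.1 kcal/mol: within the allowance. The 178 steps counted include this step.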